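`CC(C)/[CH:1]=[S+:6]/[O-:9].CS(=O)(=O)[C:2](C)=[CH2:8]>>CC(C)[C@H:1]1[S:6][O:9][CH2:8][C@:2]1(C)S(C)(=O)=O`

`CC(C)/[CH:1]=[S+:6]/[O-:9].C[C:2](C=O)=[CH2:8]>>CC(C)[C@@H:1]1[S:6][O:9][CH2:8][C@@:2]1(C)C=O`

As drawn, from left to right, either reaction is a 1,3-dipolar cycloaddition of a sulfine (a thiocarbonyl oxide) to an alkene.

The methylsulfonyl member and the formyl member share one dipole, the sulfine, and the same reacting atoms. In the sulfine, C1 carries an isopropyl group and a hydrogen and is doubly bonded to S6, which bears the positive formal charge; O9, singly bonded to S6, bears the negative one. The alkene of each member has C2 doubly bonded to C8, a methylene end, and C2 also carries a methyl group. In both members two bonds form: C1-C2 and O9-C8. C1-S6 drops to a single bond, C2-C8 drops to a single bond, and no bond breaks in the drawing. The one group that is changed stands on C2, an atom at which a new bond forms: a methylsulfonyl group in the methylsulfonyl member, joined to C2 through its sulfur, and a formyl group in the formyl member, joined to C2 through its carbonyl carbon. Each product is a neutral, saturated five-membered ring running C1, S6, O9, C8, C2, with the isopropyl group on C1 and, on C2, the methyl group and the changed group.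

Both members' barriers are counted from the separated molecules; a gap is called only where it is larger than 1.0 kcal/mol; every barrier below is an electronic energy in the gas phase; one set of geometries, from B3LYP-D3(BJ)/def2-SVP, serves both levels. The methylsulfonyl member comes to a barrier of 15.6 kcal/mol at M06-2X/def2-TZVP, the formyl member to one of 16.4 kcal/mol: 0.8 kcal/mol apart, and so too close to call. At ωB97M-V/def2-TZVP one finds a barrier of 15.7 kcal/mol for the methylsulfonyl member and of 17.3 kcal/mol for the formyl member; between the two lies a gap of 1.6 kcal/mol, the methylsulfonyl member being the lower. Between M06-2X/def2-TZVP and ωB97M-V/def2-TZVP the two barriers move by +0.1 kcal/mol (the methylsulfonyl member) and +0.9 kcal/mol (the formyl member); the gap between the two, counted as the formyl member's barrier less the methylsulfonyl member's, changes from +0.8 kcal/mol to +1.6 kcal/mol, by 0.8 kcal/mol. For the 481 pairs counted in this class, which 378 reactions make up, by size, the median move is 0.3 kcal/mol for a barrier and 0.2 kcal/mol for a gap, and eight gaps of ten move by 0.4 kcal/mol or less; the order that is called at M06-2X/def2-TZVP, in 337 pairs, stands at ωB97M-V/def2-TZVP in 320, is turned round in none and is too close to call in 17; this pair is among those counted. As for a further pair of this class, the gap at ωB97M-V/def2-TZVP is usually found within 0.4 kcal/mol of the gap at M06-2X/def2-TZVP; a barrier by itself moves by 0.3 kcal/mol in the median, more than a gap (0.2 kcal/mol) but less than twice as far; these numbers are on the change of level alone, not on how true either level is. Worked on this pair: a move of 0.8 kcal/mol, beyond the allowance of 0.4 kcal/mol; at M06-2X/def2-TZVP the two are too close to call; at ωB97M-V/def2-TZVP the methylsulfonyl member has the lower barrier.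

How often such an estimate holds was counted on some computed cases of the class; for further cases it may hold less often.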